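Look at what sits on the reacting atoms in `C[Si](C)(C)Oc1ccc[c:7]([N+:6]#[C-:5])c1>>C[Si](C)(C)Oc1ccc[c:7]([C:5]#[N:6])c1`. On the left, C7 is a carbon of a benzene ring, and it carries N6, which in turn carries C5 at the end of the chain. The drawing gives N6 a formal plus and C5 a formal minus. What else stands nearby? Both ring neighbours of C7 carry hydrogen. One of those neighbours separates C7 from the ring carbon that bears the oxygen, and that oxygen carries a silicon with three methyl groups. Now the right side: C5 sits on C7, N6 stands at the end of the chain, and the formal charges are gone. So what has to change? C7-C5 forms and C7-N6 breaks, in the same step. C5 and N6 stay joined in both drawings; the change lies in which of them is tied to the ring.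

The step drawn here, read from left to right, is a rearrangement of an isocyanide to a nitrile.

The saddle point and the minima on both sides were optimised at B3LYP-D3(BJ)/def2-SVP, in gas phase. Every other level you meet today is a single point on those geometries. That leaves you three questions. How high is the saddle point? How far apart in energy do the two sides lie? And how far do these values differ from level to level?

Let us settle the convention: the level is B3LYP-D3(BJ)/def2-SVP in the gas phase and the energies are given in electronic energy, unless something else is named; a barrier is counted from the reactant at its lowest located minimum. So how high is the saddle point? The calculation arrives at a barrier of 42.1 kcal/mol in electronic energy above the reactant at its lowest located minimum at B3LYP-D3(BJ)/def2-SVP in the gas phase. And the two sides? Between them you have a -19.3 kcal/mol reaction energy in electronic energy between the separate, relaxed molecules of the two sides at B3LYP-D3(BJ)/def2-SVP in the gas phase.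

Take PBE0-D3(BJ)/def2-SVP next. What height comes out? You get a barrier of 41.2 kcal/mol in electronic energy above the reactant at its lowest located minimum at PBE0-D3(BJ)/def2-SVP//B3LYP-D3(BJ)/def2-SVP in the gas phase. For the two sides there is a -19.9 kcal/mol reaction energy in electronic energy between the separate, relaxed molecules of the two sides at PBE0-D3(BJ)/def2-SVP//B3LYP-D3(BJ)/def2-SVP in the gas phase. Now set that beside the starting value: set against B3LYP-D3(BJ)/def2-SVP, PBE0-D3(BJ)/def2-SVP//B3LYP-D3(BJ)/def2-SVP moves the barrier, counted from the reactant at its lowest located minimum, by 0.9 kcal/mol, which counts as about the same, both in electronic energy in the gas phase.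

Now the basis set changes, and PBE0-D3(BJ)/def2-TZVP comes up. What height now? This single point yields a barrier of 37.9 kcal/mol in electronic energy above the reactant at its lowest located minimum at PBE0-D3(BJ)/def2-TZVP//B3LYP-D3(BJ)/def2-SVP in the gas phase. The two sides are separated by a -21.3 kcal/mol reaction energy in electronic energy between the separate, relaxed molecules of the two sides at PBE0-D3(BJ)/def2-TZVP//B3LYP-D3(BJ)/def2-SVP in the gas phase. Once more, the shift: set against B3LYP-D3(BJ)/def2-SVP, PBE0-D3(BJ)/def2-TZVP//B3LYP-D3(BJ)/def2-SVP lowers the barrier, counted from the reactant at its lowest located minimum, by 4.2 kcal/mol, both in electronic energy in the gas phase.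

The remaining single point is M06-2X/6-31G(d). What does the saddle point come to here? You find a barrier of 38.4 kcal/mol in electronic energy above the reactant at its lowest located minimum at M06-2X/6-31G(d)//B3LYP-D3(BJ)/def2-SVP in the gas phase. For the two sides you find a -19.8 kcal/mol reaction energy in electronic energy between the separate, relaxed molecules of the two sides at M06-2X/6-31G(d)//B3LYP-D3(BJ)/def2-SVP in the gas phase. And the shift for this case: set against B3LYP-D3(BJ)/def2-SVP, M06-2X/6-31G(d)//B3LYP-D3(BJ)/def2-SVP lowers the barrier, counted from the reactant at its lowest located minimum, by 3.7 kcal/mol, both in electronic energy in the gas phase.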